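What could the forecaster see? It saw the structures of the reaction and the bonds that change, and it saw no number of the calculation. The reaction as drawn is `Fc1ccc(cc1)/[N:8]=[CH:1]\c1nc(oc1)SC.O=[C:5]([C@H]1[N:3](CCC1)[C:4]1=[CH:2]COCC1)[OH:7]>>c1(ccc(F)cc1)[NH:8][C@H:1](c1coc(SC)n1)[C@H:2]1/[C:4](CCOC1)=[N+:3]1/[C@@H](CCC1)[C:5](=O)[O-:7]`. As drawn, the step is an addition of a proline enamine to an imine.

What do the structures show? On the left, a double bond joins C1 to N8 and another joins C4 to C2, and H7 sits on O7 of the carboxylic acid on the proline ring. On the right, a single bond joins C1 to C2 and the former H7 sits on N8. N3 bears a formal positive charge and O7 a formal negative charge. Two bonds form, C1-C2 and N8-H7, and one breaks, H7-O7.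

What should the transition state look like? The forecaster pictured C2 attacking C1 and the acid passing H7 to N8 in one act. It argued that charge separation would be poorly tolerated in the gas phase. It reasoned that a bare nitrogen anion would be far too costly, so the two bond changes should advance together.

How high should the barrier be? The forecaster reasoned that the acid would strongly activate the imine. It expected the electronic energy of the transition state to lie close to that of the separated partners. It argued that bringing two sizeable molecules together and freezing a ring-like arrangement would add an entropy penalty to the free energy. The barrier was thought to be the sum of those two terms.

And the lengths? The forecaster expected C1-C2 to be fairly advanced at the saddle point, by analogy with polar additions of enamines to protonated imines. It reasoned that N8 would be a decent base once the carbon had attacked. It expected the proton to be roughly shared, with H7-O7 clearly stretched.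

What does the calculation say about the height? Behind the geometries and energies stands a neural network potential, OrbMol v2. Gas-phase free energy (Grimme's treatment of low modes, 1 atm and 298 K) is meant, measured from the separate molecules. For the step as drawn, the calculation arrives at a barrier of 25.0 kcal/mol. The blind guess of 17.0 kcal/mol for the barrier proved 8.0 kcal/mol too low. The barrier rests on one initial conformer.

How do the two sides of the reaction compare? The step as a whole comes out with a reaction energy that comes to 10.3 kcal/mol between the separated, relaxed molecules of both sides.

How far have the bonds changed at the saddle point? GFN2-xTB yielded the bond orders, of Wiberg's kind. For the new carbon-carbon bond, the computed structure has C1-C2 at 2.21 Å in the transition structure. The forecast of 2.05 Å for C1-C2 ended up 0.16 Å too short. The same structure carries a bond order of 0.34 for C1-C2. For comparison, the computation yields C1-C2 measuring 1.58 Å at the product end of the path.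

What happens around the enamine and the imine? The computed transition state has a bond order of 1.33 for C4-C2 at the transition state, a bond order of 1.40 for N3-C4 and a bond order of 1.37 for C1-N8.

Where is the proton? On the nitrogen side, the saddle point shows N8-H7 of length 1.05 Å in the transition structure with a bond order of 0.80 for N8-H7. Beside it stands N8-H7 at 1.02 Å at the product end of the path. The oxygen side of the saddle point has a bond order of 0.10 for H7-O7 at the transition state and a bond order of 1.43 for O7-C5. In geometry, the calculation yields an H7-O7 length of 0.98 Å at the path's start beside H7-O7 measuring 1.62 Å in the transition state. The forecast of 1.20 Å for H7-O7 lay 0.42 Å too short. The guess that the two bond changes would advance together did not hold, as the proton transfer runs ahead of C1-C2 formation. The potential mimics ωB97M-V/def2-TZVPD. The energy of the saddle point was lowered by three tenths of a kcal/mol, to match DFT on similar steps.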